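Let us put the step on the board: `CC(C)[C@:1]1(C)[CH:9]=[CH:5][S:2]1>>CC(C)/[C:1](C)=[CH:9]/[CH:5]=[S:2]`. The forecaster pictured one concerted motion in which the ring bond would stretch and the pi electrons would shift along the chain. The step drawn here, read from left to right, is a four-electron ring opening of a 2H-thiete.

Before we follow that thought, let us read what the drawings themselves tell us. The molecule on the left holds a four-membered ring. Walking around it we meet S2, C1, C9 and C5, and then we are back at S2. C1 is a quaternary carbon: it carries a methyl group and an isopropyl group beside its two ring bonds. C9 and C5 each carry one hydrogen and share the double bond. On the right the ring is gone, and we have an open chain with sulfur at one end. S2-C1 breaks. S2-C5 rises to a double bond, C9-C1 rises to a double bond, and C5-C9 drops to a single bond.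

Now let us stay with the forecaster for a while, with no number on the board. We have three questions to ask: how high is the climb, how long is the ring bond at the top, and where on the path does the top lie?

On height, the forecaster reasoned from the parent thiete. The forecaster assumed that the parent ring would open with moderate effort. It reasoned that the two alkyl groups on C1 should lower that barrier. On length, the forecaster pictured the sulfur-carbon bond as long and soft. It inferred that this bond should stretch a good deal before the new pi framework had formed. On position, the forecaster argued that bond breaking and pi reorganisation should proceed together in a pericyclic motion. It concluded that the transition state should lie roughly midway along the path.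

Now we let the calculation speak. Barriers are counted from the minimum at the reactant end of the path; unless something else is named they are given in electronic energy, in the gas phase, at ωB97X-D/def2-SVP//B3LYP-D3(BJ)/def2-SVP. For the climb itself, the calculation gives a barrier in electronic energy above the minimum at the reactant end of the path at ωB97X-D/def2-SVP//B3LYP-D3(BJ)/def2-SVP in the gas phase that comes to 28.5 kcal/mol. The blind forecast of 28.0 kcal/mol for the barrier in electronic energy above the minimum at the reactant end of the path at ωB97X-D/def2-SVP//B3LYP-D3(BJ)/def2-SVP in the gas phase lies 0.5 kcal/mol under the calculated value and counts as a hit. Across the whole step we have a -4.8 kcal/mol reaction energy in electronic energy between the minima at the two ends of the path at ωB97X-D/def2-SVP//B3LYP-D3(BJ)/def2-SVP in the gas phase. The path has a single stage.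

Back to the ring bond. The optimised structures have S2-C1 at 1.92 Å at the reactant end of the path and S2-C1 at 2.61 Å at the transition state. The forecast of 2.35 Å for S2-C1 is 0.26 Å shorter than the calculated value.

What do the atoms at the two ends of that bond do? The charges are IAO charges and the bond orders are of Wiberg's kind, in the IAO basis, at B3LYP-D3(BJ)/def2-SVP. The calculation assigns 0.06 e on S2 at the reactant end of the path and 0.02 e on C1. The same atoms then carry -0.16 e on S2 at the transition state and 0.18 e on C1.

Now the bonds themselves. We read an S2-C1 bond order of 0.48. S2-C1 has covered 58% of the way to its product bond order. Along the remaining three bonds we find an S2-C5 bond order of 1.37, a C9-C1 bond order of 1.25 and a C5-C9 bond order of 1.59. Where on the path does that leave the saddle point? The blind forecast that the transition state would be central holds: the saddle point is central.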